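`O=C[C:2]1=[C:9](C(F)(F)F)[C@@H:6]2CC[C@H:8]1[C:3]2=[O:1]`

What changes in this bridged ketone, bond by bond, and what barrier does the step carry?

Start with the aldehyde group on C2, the trifluoromethyl group on C9 and the ketone carbon C3 bridging C6 and C8, all in the reaction as drawn: `O=C[C:2]1=[C:9](C(F)(F)F)[C@@H:6]2CC[C@H:8]1[C:3]2=[O:1]>>O=C[C:2]1=[CH:8]CC[CH:6]=[C:9]1C(F)(F)F.[C-:3]#[O+:1]`. As drawn, from left to right, this step is a cheletropic loss of carbon monoxide from a cyclic ketone to a diene.

In the reactant, `O=C[C:2]1=[C:9](C(F)(F)F)[C@@H:6]2CC[C@H:8]1[C:3]2=[O:1]`, a six-membered ring runs from C2 to C9 to C6, through two methylene carbons to C8, and back to C2. C2 and C9 share the one carbon-carbon double bond of that ring. Neither of them carries a hydrogen: the third neighbour of C2 is the aldehyde carbon, and that of C9 is the carbon of the trifluoromethyl group. C6 and C8 are the two bridgeheads, and each bears one hydrogen beside its two neighbours in the six-membered ring and C3. C3 is joined to these two bridgeheads and to O1, and to nothing else.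

Two bonds break, C6-C3 and C8-C3. Both end at C3, so C3 and O1 leave the ring as one unit. C3-O1, a double bond in the ketone, rises to a triple bond in the carbon monoxide, `[C-]#[O+]`. What is new in the six-membered ring of `O=C[C:2]1=[CH:8]CC[CH:6]=[C:9]1C(F)(F)F` is a pair of double bonds: C6-C9 rises to a double bond, C2-C8 rises to a double bond, and C9-C2 between them drops to a single bond. C6 and C8 each still bear their one hydrogen, the aldehyde group stays on C2, and the trifluoromethyl group stays on C9.

Geometries from B3LYP-D3(BJ)/def2-SVP; on them electronic energies in the gas phase, barriers from the reactant at its lowest located minimum. This step's barrier reads 32.6 kcal/mol at B3LYP-D3(BJ)/def2-SVP and 35.1 kcal/mol at ωB97M-V/def2-TZVP, a move by +2.5 kcal/mol. Eight of ten of the 378 steps of its class computed alike show a move between +1.2 kcal/mol and +3.4 kcal/mol, with a median of +2.5 kcal/mol: this step lies inside that span. For a next step of this class computed alike: add the class's median to the barrier at B3LYP-D3(BJ)/def2-SVP and allow for 1.3 kcal/mol: so near the sum came to the barrier at ωB97M-V/def2-TZVP in eight of ten or more of these steps. On this step itself 32.6 kcal/mol with the median added gives 35.1 kcal/mol, 0.0 kcal/mol from the 35.1 kcal/mol at ωB97M-V/def2-TZVP: within that allowance.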